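The forecaster saw the drawn structures, the bonds that change, and the level and medium of the calculation; it saw no energy, no distance and no bond order. The reaction is `C/[CH:1]=[CH:7]/[CH:6]=[CH:8]/Cl.N#C/[CH:4]=[CH:2]/Cl>>C[C@@H:1]1[CH:7]=[CH:6][C@H:8](Cl)[C@@H:2](Cl)[C@@H:4]1C#N`. Partner A is `C/[CH:1]=[CH:7]/[CH:6]=[CH:8]/Cl`, which bears C1, C6, C7 and C8, and partner B is `N#C/[CH:4]=[CH:2]/Cl`, which bears C2 and C4. In partner A, C1 carries the methyl group and C8 a chlorine atom. In partner B, C4 carries the cyano group and C2 the other chlorine atom. Two bonds form, C1-C4 and C8-C2, and a six-membered carbon ring results. Within that ring the drawn structures show that C7-C6 rises to a double bond. C1-C7, C6-C8 and C4-C2 each drop to a single bond.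

The forecaster reasoned that the methyl group and the chlorine atom lend partner A only some nucleophilic character. It reasoned that the cyano group brings down the empty orbital of partner B, while the chlorine atom on C2 was thought to weaken the polarisation. The forecaster judged the electronic match to be middling. Substitution at every reacting terminus was expected to make the approach harder, so the barrier was expected to lie somewhat above that of an unsubstituted pair of the same type. On the two new bonds, the forecaster argued that C1 should be the more nucleophilic end of partner A, and it mistook C4 for the more electrophilic carbon of partner B, which is in fact C2, β to the cyano group. From this it expected C1-C4 to be the shorter contact at the saddle point. C8-C2, which joins the two chlorine-bearing carbons, was expected to be the longer one, because the forecaster assumed repulsion and weak polarisation there. As to position along the path, the transition state was expected to be central.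

The optimised saddle point is an endo structure in which the reacting atoms form a ring of six, and its vibrational analysis has a single imaginary frequency of 523i cm-1. At the methyl-bearing end, the geometry shows a C1-C4 distance of 2.27 Å at the transition state. The forecast of 2.15 Å for C1-C4 was 0.12 Å too short, which counts as a hit. Between the chlorine-bearing carbons, the same structure has a C8-C2 distance of 2.20 Å. For this contact, the forecast of 2.45 Å for C8-C2 was 0.25 Å too long. Set side by side, C1-C4 at the transition state, 2.27 Å, is longer than C8-C2, 2.20 Å. The forecast that C1-C4 would be the shorter contact does not hold.

The next question is how high the saddle point lies. Throughout, energies are given in electronic energy with zero-point energy at ωB97M-V/def2-TZVP//B3LYP-D3(BJ)/def2-SVP in the gas phase, unless something else is named, and a barrier is counted from the separated molecules. The climb comes out as a 21.1 kcal/mol barrier in electronic energy with zero-point energy above the separated molecules at ωB97M-V/def2-TZVP//B3LYP-D3(BJ)/def2-SVP in the gas phase. On the energy, the blind forecast of 22.0 kcal/mol for the barrier in electronic energy with zero-point energy above the separated molecules at ωB97M-V/def2-TZVP//B3LYP-D3(BJ)/def2-SVP in the gas phase was 0.9 kcal/mol too high, which counts as a hit. Ring closure is computed with a reaction energy of -39.6 kcal/mol in electronic energy with zero-point energy between the separate, relaxed molecules of the two sides at ωB97M-V/def2-TZVP//B3LYP-D3(BJ)/def2-SVP in the gas phase.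

What remains is how far the bonding has come at the saddle point. Here by bond order is meant the Wiberg bond order in the IAO basis, by charge the IAO charge, at B3LYP-D3(BJ)/def2-SVP. In these terms, C1-C4 has made 33% of its change in bond order at the transition state, and C8-C2 has made 38% of its change in bond order. On average the two forming bonds stand at 36% of their change in bond order. Regarding the place of the saddle point on the path, the blind forecast that the transition state would be central does not hold: the saddle point is early.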